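Start with what the drawing allows, and with nothing else. The 2-furyl member is `C/[C:3](=[CH:9]/[C:8](c1ccco1)=[O:7])[O:5][CH:2]=O`, and the pentafluorophenyl member is `C/[C:3](=[CH:9]/[C:8](c1c(F)c(F)c(F)c(F)c1F)=[O:7])[O:5][CH:2]=O`. In both, a formyl group stands on O5, and O5 is bonded to C3, which carries a methyl group and a double bond to C9. C9 is bonded to C8, the carbonyl carbon that bears O7. The step, drawn for the 2-furyl member, is `C/[C:3](=[CH:9]/[C:8](c1ccco1)=[O:7])[O:5][CH:2]=O>>C[C:3](/[CH:9]=[C:8](/c1ccco1)[O:7][CH:2]=O)=[O:5]`. O7-C2 forms and O5-C2 breaks. C8-C9 rises to a double bond and O7-C8 drops to a single bond, while C3-O5 rises to a double bond and C9-C3 drops to a single bond. The one change between the members is the group on C8. That atom is bonded to O7, the oxygen that receives the formyl carbon.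

What should this change do to the barrier? The forecaster reasoned that the furyl ring would conjugate strongly with the ketone at C8. It expected this to stabilize the reactant more than the transition state and to raise the barrier of the furyl member. The pentafluorophenyl ring was thought to be twisted and to gain little from such conjugation, so that there would be less to lose. The forecaster argued that its inductive withdrawal would also help spread the negative charge developing in the transition state. The forecaster judged that a more nucleophilic O7 in the furyl member would be the smaller effect. The forecaster concluded that the pentafluorophenyl member would have the lower barrier by a margin.

First the terms for any energy: the level is ωB97M-V/def2-TZVP//B3LYP-D3(BJ)/def2-SVP in the gas phase and the energies are given in electronic energy, unless something else is named; a barrier is counted from the reactant at its lowest located minimum. The blind forecast that the pentafluorophenyl member would have the lower barrier does not hold: the barrier in electronic energy above the reactant at its lowest located minimum at ωB97M-V/def2-TZVP//B3LYP-D3(BJ)/def2-SVP in the gas phase for the pentafluorophenyl member, 13.2 kcal/mol, is higher than that for the 2-furyl member, 12.1 kcal/mol. On the size of the gap, the blind forecast of 2.0 kcal/mol for the gap by which the pentafluorophenyl member would lie below the other, both barriers taken in electronic energy above the reactant at its lowest located minimum at ωB97M-V/def2-TZVP//B3LYP-D3(BJ)/def2-SVP in the gas phase, came out 3.1 kcal/mol too large. Put from one member to the other, the barrier in electronic energy above the reactant at its lowest located minimum at ωB97M-V/def2-TZVP//B3LYP-D3(BJ)/def2-SVP in the gas phase of the pentafluorophenyl member lies 1.1 kcal/mol above that of the 2-furyl member.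

A barrier is a single number, so what has to be known about the saddle points themselves? The question goes to the two bonds at C2, O7-C2 and O5-C2. In the optimised structures, O7-C2 at the transition state of the 2-furyl member, 1.67 Å, and O5-C2, 1.68 Å, are about the same. Beside that, O7-C2 at the transition state of the pentafluorophenyl member, 1.69 Å, and O5-C2, 1.70 Å, are about the same.

Distance is one measure, and how far each bond has come needs another. By bond order is meant the Wiberg bond order in the IAO basis, at B3LYP-D3(BJ)/def2-SVP. Taking the 2-furyl member on this measure, at the transition state of the 2-furyl member, O7-C2 and O5-C2 are about equally far along. The pentafluorophenyl member then gives its own answer: at the transition state of the pentafluorophenyl member, O7-C2 and O5-C2 are about equally far along. Across the pair, the two members are about the same in the O7-C2 distance, the O5-C2 distance, the share of its change in bond order that O7-C2 has made and the share of its change in bond order that O5-C2 has made, all at the transition state.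

Where on the path does each saddle point sit? The transition state is central in both members.

And where does the step end? The reaction energy in electronic energy between the separate, relaxed molecules of the two sides at ωB97M-V/def2-TZVP//B3LYP-D3(BJ)/def2-SVP in the gas phase for the 2-furyl member, 0.4 kcal/mol, and that for the pentafluorophenyl member, 0.1 kcal/mol, are about the same.

One check remains for a sceptic: what do the two barriers look like at the level used for the geometries? The barrier in electronic energy above the reactant at its lowest located minimum at B3LYP-D3(BJ)/def2-SVP in the gas phase for the 2-furyl member, 10.8 kcal/mol, and that for the pentafluorophenyl member, 11.5 kcal/mol, are about the same.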